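`CC[C@H:1]([CH:7]=[CH2:3])[N+:2](C)(C)[O-:5]`

What does putting a 2-pyridyl group in place of the ethyl group on C1 do to the barrier and the transition state of this rearrangement?

The ethyl member is `[CH2:3]=[CH:7][C@@H:1](CC)[N+:2](C)(C)[O-:5]` and the 2-pyridyl member is `[CH2:3]=[CH:7][C@@H:1](c1ccccn1)[N+:2](C)(C)[O-:5]`. In both, C1 carries a hydrogen, the varied group, the alkene carbon C7 and the positively charged nitrogen N2. That nitrogen also bears two methyl groups and the negatively charged oxygen O5, and C7 is double-bonded to the terminal carbon C3. In the 2-pyridyl member, the ring carbon next to the ring nitrogen is joined to C1. Drawn for the ethyl member, the step is `CC[C@H:1]([CH:7]=[CH2:3])[N+:2](C)(C)[O-:5]>>CC/[CH:1]=[CH:7]/[CH2:3][O:5][N:2](C)C`. C3-O5 forms and C1-N2 breaks, C3-C7 drops to a single bond, and C7-C1 rises to a double bond. The 2-pyridyl member makes the same bond changes. The varied group therefore sits directly on a reacting atom, the carbon that loses its bond to N2.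

From the structures, the forecaster reasoned that a 2-pyridyl ring would extend the developing conjugated allylic system into the ring. It expected the ring nitrogen to help accept electron density leaking onto C1 as C1-N2 stretches. An ethyl group, by contrast, would offer no comparable help. The forecaster concluded that the 2-pyridyl member would have the lower barrier, by a moderate margin.

What follows is electronic energy at ωB97M-V/def2-TZVP on geometries from B3LYP-D3(BJ)/def2-SVP in the gas phase, with each barrier counted from the reactant at its lowest located minimum, wherever nothing else is named. The blind forecast that the 2-pyridyl member would have the lower barrier holds: the barrier in electronic energy above the reactant at its lowest located minimum at ωB97M-V/def2-TZVP//B3LYP-D3(BJ)/def2-SVP in the gas phase for the 2-pyridyl member, 13.0 kcal/mol, is lower than that for the ethyl member, 21.1 kcal/mol. Concerning the size of the gap, the blind forecast of 3.0 kcal/mol for the gap by which the 2-pyridyl member would lie below the other, both barriers taken in electronic energy above the reactant at its lowest located minimum at ωB97M-V/def2-TZVP//B3LYP-D3(BJ)/def2-SVP in the gas phase, came out 5.1 kcal/mol too small. From one member to the other, the barrier in electronic energy above the reactant at its lowest located minimum at ωB97M-V/def2-TZVP//B3LYP-D3(BJ)/def2-SVP in the gas phase of the 2-pyridyl member lies 8.1 kcal/mol below that of the ethyl member.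

The transition states come next. Bond orders are Wiberg bond orders in the IAO basis, at B3LYP-D3(BJ)/def2-SVP. The varied group stands on C1. The bond to ask about next is therefore C1-N2. At this breaking bond, C1-N2 at the transition state of the 2-pyridyl member, 1.84 Å, is shorter than that bond at the transition state of the ethyl member, 2.13 Å. Then comes the forming bond at the other end of the cycle, where C3-O5 at the transition state of the 2-pyridyl member, 2.71 Å, is longer than that bond at the transition state of the ethyl member, 2.26 Å. Within each member, the two bonds differ in progress: at the transition state of the ethyl member, C1-N2 is further along than C3-O5, and at the transition state of the 2-pyridyl member, C1-N2 is further along than C3-O5. Progress in the two bonds can also be set side by side across the members, and the mean share of their change in bond order that the two forming and breaking bonds have made at the transition state of the ethyl member, 42%, is larger than that at the transition state of the 2-pyridyl member, 16%. How evenly do they change? The synchronicity at the transition state of the ethyl member, 0.64, is larger than that at the transition state of the 2-pyridyl member, 0.32. Along the path, the transition state of the ethyl member is central, while the transition state of the 2-pyridyl member is early. At the end of the step, the reaction energy in electronic energy between the reactant and the product, each at its lowest located minimum at ωB97M-V/def2-TZVP//B3LYP-D3(BJ)/def2-SVP in the gas phase for the ethyl member, -13.0 kcal/mol, and that for the 2-pyridyl member, -13.7 kcal/mol, are about the same.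

Does the barrier go along with the C1-N2 distance at the transition state in this pair?

In this pair the lower barrier in electronic energy above the reactant at its lowest located minimum at ωB97M-V/def2-TZVP//B3LYP-D3(BJ)/def2-SVP in the gas phase goes with the shorter C1-N2 distance at the transition state.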